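A: Take the reactant end of the path, with the drawn bonds of the left side in place: `F[C:6](=[CH2:2])[CH2:9][N:5]=[N+:4]=[N-:3]>>F[C:6]([CH2:2][N:3]=[N+:4]=[N-:5])=[CH2:9]`.

B: Spell out the left side.

A: C6 carries the fluorine and is double-bonded to the methylene carbon C2. Its other neighbour is the methylene carbon C9, which holds the azide chain through N5. The chain runs N5, N4, N3, with the formal positive charge on N4 and the formal negative charge on N3.

B: Now the right side.

A: The same atoms, joined differently. C2 holds the chain through N3, and C6 is double-bonded to C9. N5 is now the free terminus of the chain and bears the formal negative charge, while N4 stays in the middle with its formal positive charge.

B: The three carbons C2, C6 and C9 stay linked in one chain on both sides, and the fluorine stays on C6.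

A: They do. The azide chain has changed its point of attachment from C9 to C2, and its two ends have exchanged roles. N5 was the attached end on the left, and N3 is the attached end on the right.

B: Name the step.

A: As drawn, from left to right, this step is a [3,3]-sigmatropic shift of an allylic azide (Winstein rearrangement). The molecules on the two sides of this step are the same, though atoms have changed places: the step is degenerate.

B: Then go through the bonds, atom by atom.

A: N3-C2 forms and N5-C9 breaks. C6-C2 drops to a single bond, and C9-C6 rises to a double bond.

B: Give the terms for the path.

A: Here the level is B3LYP-D3(BJ)/def2-SVP in the gas phase, energies are told in electronic energy and a barrier is measured from the minimum at the reactant end of the path, save where something else is named. By bond order is meant the Wiberg bond order in the IAO basis, by charge the IAO charge.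

B: Watch N3-C2 and N5-C9 along the path.

A: 25% of the way along the stretch of the path in which the bonds change, the electronic energy at B3LYP-D3(BJ)/def2-SVP in the gas phase lies 19.3 kcal/mol above the minimum at the reactant end of the path; N3-C2 measures 2.33 Å (bond order 0.15), N5-C9 measures 1.71 Å (0.74).

B: How high is the barrier?

A: The calculation finds a barrier of 27.0 kcal/mol above the minimum at the reactant end of the path, in electronic energy at B3LYP-D3(BJ)/def2-SVP in the gas phase. Beside it stands a barrier of 29.1 kcal/mol above the minimum at the reactant end of the path, in electronic energy at ωB97M-V/def2-TZVP//B3LYP-D3(BJ)/def2-SVP in the gas phase.

B: Where does the transition state lie?

A: 50% of the stretch of the path in which the bonds change lies before the transition state. Judged by how far the bond changes have come at the transition state, 50% on average (under 40% early, over 60% late), the transition state is central; the per cent of the stretch says where it lies on the way, which is another measure. The path has a single stage.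

B: Back to N3-C2 and N5-C9, at the other limit of the stretch.

A: 100% of the way along the stretch of the path in which the bonds change, the electronic energy at B3LYP-D3(BJ)/def2-SVP in the gas phase lies 9.2 kcal/mol above the minimum at the reactant end of the path; N3-C2 measures 1.53 Å (bond order 0.89), N5-C9 measures 2.67 Å (0.04). The point at 100% of that stretch is not the path's end: its energy stands 9.2 kcal/mol above the minimum at the product end of the path. The calculation gives a reaction energy of 0.0 kcal/mol between the minima at the two ends of the path, in electronic energy at B3LYP-D3(BJ)/def2-SVP in the gas phase.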